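`C[C:3](=[CH2:8])[CH-:7][N+:9]#[C:6]c1ccco1>>C[C:3]1=[CH:7][N:9]=[C:6](c2ccco2)[CH2:8]1`

`COC(=O)c1ccc([C:6]#[N+:9][CH-:7][C:3](C)=[CH2:8])cc1>>COC(=O)c1ccc([C:6]2=[N:9][CH:7]=[C:3](C)[CH2:8]2)cc1`

The pair shown is made of two reactions of a single class: from left to right as drawn, a 1,5-electrocyclisation of a C-vinyl nitrile ylide each time.

Same core in both members, so one description covers them. The left-hand side is an open chain: a methylene end, C8, double-bonded to C3, which carries a methyl group; C3 is singly bonded to C7, a carbon with one hydrogen; C7 is bonded to N9; and N9 is triply bonded to C6. Formal charges on the left-hand side: plus on N9, minus on C7. The right-hand side is a ring of five atoms, four carbons and one nitrogen, drawn with no formal charges.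

Now the bonds, the same in both members. C6-C8 forms, and this new bond closes the ring. C3-C8 drops to a single bond. C7-C3 rises to a double bond. C6-N9 is drawn triple on the left-hand side and double on the right-hand side. No pair of bonded atoms comes apart.

The one thing changed is the group on C6. In the 2-furyl member it is a furan ring, attached through the ring carbon next to its oxygen. In the 4-(methoxycarbonyl)phenyl member it is a benzene ring, with the ester group at the ring position opposite the attachment point. On both sides of both reactions, the ring stands directly on C6, an atom whose bonds change, and the ester group lies further off, across the benzene ring.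

A reaction energy is, for both members, the difference between the reactant and the product, each at its lowest located minimum, left-hand side subtracted from right-hand side; two reaction energies within 1.0 kcal/mol of each other are too close to call; otherwise the more negative one is named as the lower; structures are not part of the comparison: reactants and products are those optimised at B3LYP-D3(BJ)/def2-SVP for both levels; the reaction energies compared are electronic ones, for the gas phase.

The 2-furyl member's reaction energy at B3LYP/def2-SVP amounts to -41.2 kcal/mol, the 4-(methoxycarbonyl)phenyl member's to -42.3 kcal/mol, so that the 4-(methoxycarbonyl)phenyl member lies 1.1 kcal/mol lower.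

The 2-furyl member has a reaction energy of -42.4 kcal/mol at B3LYP-D3(BJ)/def2-SVP, the 4-(methoxycarbonyl)phenyl member one of -43.3 kcal/mol; neither is named as the lower, since 0.9 kcal/mol is too close to call.

The difference, the 4-(methoxycarbonyl)phenyl member's reaction energy less the 2-furyl member's, is itself a reaction energy: that of a formal exchange, the 4-(methoxycarbonyl)phenyl member's reaction run forwards and the 2-furyl member's run backwards.

Putting B3LYP-D3(BJ)/def2-SVP in place of B3LYP/def2-SVP shifts the 2-furyl member's reaction energy by -1.2 kcal/mol and the 4-(methoxycarbonyl)phenyl member's by -1.0 kcal/mol; the difference reads -1.1 kcal/mol at B3LYP/def2-SVP and -0.9 kcal/mol at B3LYP-D3(BJ)/def2-SVP and so changes by 0.2 kcal/mol.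

For 112 pairs from 98 reactions of the class, this change of level shifts a reaction energy by 0.9 kcal/mol and the difference within a pair by 0.5 kcal/mol, median sizes; in eight pairs out of ten the difference changes by at most 1.0 kcal/mol; a lower member is named at B3LYP/def2-SVP in 85 pairs; at B3LYP-D3(BJ)/def2-SVP that member stays lower in 77, gives way in none, and the call is too close in 8; that count includes this pair.

If the pair is a new one of this class, the difference at B3LYP/def2-SVP serves as the estimate at B3LYP-D3(BJ)/def2-SVP, to within 1.0 kcal/mol eight times out of ten; in 77 of the 85 ranked pairs the lower member stays the same; one reaction energy alone shifts by 0.9 kcal/mol in the median, more than the 0.5 kcal/mol of a difference but short of double; what is measured is the change of level, not the error of either level.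

For this pair the rule is off by 0.2 kcal/mol, a miss within the 1.0 kcal/mol that covers eight pairs in ten; and a ranking is possible at B3LYP/def2-SVP (the 4-(methoxycarbonyl)phenyl member lower) but not at B3LYP-D3(BJ)/def2-SVP.

How often such an estimate holds was counted on some computed cases of the class; for further cases it may hold less often.

The reaction energies are better taken from ωB97M-V/def2-TZVP, which on the same geometries gives -49.5 kcal/mol for the 2-furyl member and -51.0 kcal/mol for the 4-(methoxycarbonyl)phenyl member.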